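What does this step do to nitrous oxide and the alkene, atom by atom?

Start with what sits at the reacting atoms in `[N-:9]=[N+:4]=[O:2].C[C:6](C1CCCC1)=[CH2:3]>>C[C@:6]1(C2CCCC2)[N:9]=[N:4][O:2][CH2:3]1`: C6 carries a methyl group and a cyclopentyl ring, while C3 is a methylene end with two hydrogens.

The step drawn here, read from left to right, is a 1,3-dipolar cycloaddition of nitrous oxide to an alkene.

On the left stand two molecules. Nitrous oxide is a chain of three atoms, N9, N4 and O2, drawn with a negative charge on N9, a positive charge on N4 and double bonds along the chain. The alkene has its double bond between C3 and C6. On the right stands one molecule, a neutral ring of five atoms: C6, N9, N4, O2 and C3 in that order, closed by the bond from C3 back to C6. It holds a double bond between N9 and N4 and no formal charges. Two bonds are new: O2-C3 forms at the methylene end, and N9-C6 forms at the carbon with the methyl and cyclopentyl groups. No bond breaks as drawn. C3-C6 drops to a single bond, and O2-N4 drops to a single bond. C6 now bears four different groups, the methyl group, the cyclopentyl ring, N9 and C3, and the product is drawn with one configuration at that centre.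

Electronic energies in the gas phase are used throughout; a reaction energy is the difference between the separate, relaxed molecules of the two sides; the geometries come from B3LYP-D3(BJ)/def2-SVP and stay the same at both levels.

From M06-2X/def2-TZVP to ωB97M-V/def2-TZVP this step's reaction energy goes from -11.9 kcal/mol to -13.9 kcal/mol, a shift of -2.0 kcal/mol.

Among the 284 steps counted for this class, the same change of level shifts the reaction energy by -2.3 kcal/mol in the median, by -2.9 kcal/mol to -1.8 kcal/mol in eight of ten; this step is among those counted and lies inside that span.

On a further step of the class, its reaction energy at M06-2X/def2-TZVP less 2.3 kcal/mol stands for the one at ωB97M-V/def2-TZVP, give or take 0.6 kcal/mol (how far that span reaches from its median); what the margin covers is the shift's spread among the counted steps, not the error of either level.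

Worked on this step, -11.9 kcal/mol less 2.3 kcal/mol makes -14.2 kcal/mol, against -13.9 kcal/mol at ωB97M-V/def2-TZVP, 0.3 kcal/mol away, inside the margin; the rule aside, 2.0 kcal/mol separates the value at M06-2X/def2-TZVP from the value at ωB97M-V/def2-TZVP.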